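Two molecules, `C[C:7]#[N+:9][N-:1]c1ccccc1` and `CS[C:2]#[CH:6]`, can join in two orientations, and both paths start from this one pair. One molecule holds the chain C7, N9, N1, with a methyl group on C7 and a phenyl ring on N1. The other holds C2 and C6 joined by a triple bond, with a methylthio group on C2 and a hydrogen on C6. Each end of the chain must find one carbon of that triple bond, so a five-membered ring closes from C7, N9, N1, C2 and C6 whichever way the partners meet. The ring atoms are fixed by the drawing. What differs is which carbon goes to which end of the chain.

On the substituted carbon at carbon path, `C[C:7]#[N+:9][N-:1]c1ccccc1.CS[C:2]#[CH:6]>>CS[c:2]1[c:7](C)[n:9][n:1](-c2ccccc2)[cH:6]1`, C7-C2 forms and N1-C6 forms. The carbon bearing sulfur bonds to the carbon bearing methyl, and C6, with its hydrogen, bonds to the nitrogen bearing phenyl. The product is `CSc1cn(-c2ccccc2)nc1C`, with the methyl and methylthio groups on neighbouring ring carbons.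

On the substituted carbon at nitrogen path, `C[C:7]#[N+:9][N-:1]c1ccccc1.CS[C:2]#[CH:6]>>CS[c:2]1[n:1](-c2ccccc2)[n:9][c:7](C)[cH:6]1`, the pairing is crossed: C7-C6 forms and N1-C2 forms. Here the carbon bearing sulfur bonds to the nitrogen bearing phenyl. The product is `CSc1cc(C)nn1-c1ccccc1`, with the methylthio group and the phenyl ring on neighbouring ring atoms, and the hydrogen-bearing carbon between the two substituted ring carbons. In both drawn products the triple bonds of the starting pair are gone, and the ring carries the same three substituents: methyl, methylthio and phenyl.

The drawings leave several matters open. How far apart are the reacting atoms at each transition state? How high is each barrier? Do the two new bonds of a path develop evenly, and does that differ between the paths? And how do the two products compare in energy?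

Start with the substituted carbon at carbon path. Its optimised saddle point has 2.38 Å for C7-C2 and 2.37 Å for N1-C6 at the transition state of the substituted carbon at carbon path. The next question concerns the progress of each bond, and here the bond orders are of Wiberg's kind, in the IAO basis, at B3LYP-D3(BJ)/def2-SVP. At the transition state of the substituted carbon at carbon path, N1-C6 and C7-C2 are about equally far along.

Turning to the substituted carbon at nitrogen path, the crossed pairing brings its own two distances: the optimised structure has 2.26 Å for C7-C6 and 2.66 Å for N1-C2 at the transition state of the substituted carbon at nitrogen path.

Now the barriers. For the energies, unless something else is named, barriers are counted from the separated molecules and given in electronic energy, in the gas phase, at ωB97M-V/def2-TZVP//B3LYP-D3(BJ)/def2-SVP. For the two saddle points, the barrier in electronic energy above the separated molecules at ωB97M-V/def2-TZVP//B3LYP-D3(BJ)/def2-SVP in the gas phase on the substituted carbon at carbon path, 4.9 kcal/mol, and that on the substituted carbon at nitrogen path, 5.3 kcal/mol, are about the same. Stated as a gap, the barrier in electronic energy above the separated molecules at ωB97M-V/def2-TZVP//B3LYP-D3(BJ)/def2-SVP in the gas phase of the substituted carbon at nitrogen path and that of the substituted carbon at carbon path lie 0.4 kcal/mol apart, which counts as about the same. On the choice between the two orientations, the substituted carbon at carbon path and the substituted carbon at nitrogen path lie too close to name a winner.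

The transition states themselves can be set side by side, one question at a time. How far have the forming bonds come on each path? The mean share of their change in bond order that the two forming bonds have made at the transition state of the substituted carbon at carbon path, 16%, and that at the transition state of the substituted carbon at nitrogen path, 13%, are about the same. Where does each saddle point stand on the way from the starting pair to the ring? In the calculation, the transition state is early in both paths. How evenly do the two forming bonds develop? The synchronicity at the transition state of the substituted carbon at carbon path, 0.99, is larger than that at the transition state of the substituted carbon at nitrogen path, 0.71.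

What of the products? They share their ring atoms and their three substituents: the methyl group stays on C7, the phenyl ring on N1 and the methylthio group on C2, yet C2 occupies a different ring position in each. The reaction energy in electronic energy between the separate, relaxed molecules of the two sides at ωB97M-V/def2-TZVP//B3LYP-D3(BJ)/def2-SVP in the gas phase on the substituted carbon at nitrogen path, -107.9 kcal/mol, is higher than that on the substituted carbon at carbon path, -109.6 kcal/mol.

For the same two saddle points, the barrier in electronic energy above the separated molecules at B3LYP-D3(BJ)/def2-SVP in the gas phase on the substituted carbon at carbon path, 1.8 kcal/mol, and that on the substituted carbon at nitrogen path, 1.3 kcal/mol, are about the same.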